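Notes to self on the internal hydrogen shuffle in `CC(C=O)C(O)O`. What the forecaster could see: the two drawn structures, the list of bonds that change, the method and the medium. What it could not see: any energy, any length, any bond order from the calculation.

The structures first, labelled: `CC([CH:7]=[O:5])[CH:9](O)[OH:1]>>CC([CH2:7][OH:5])[C:9](O)=[O:1]`. C9 carries two hydroxyl groups and the hydrogen H9. One of those hydroxyl groups is O1 with its hydrogen H1. Across the methyl-bearing carbon sits the aldehyde group, C7 doubly bonded to O5. In the product `CC([CH2:7][OH:5])[C:9](=[O:1])O` the former H9 stands on C7 and the former H1 stands on O5. That means C7-H9 forms and O5-H1 forms, while C9-H9 breaks and O1-H1 breaks. C9-O1 rises to a double bond, and C7-O5 drops to a single bond. The aldehyde end becomes a primary alcohol and the carbon with two hydroxyl groups becomes a carboxylic acid. The reacting atoms C7, O5, H1, O1, C9 and H9 form a ring of six atoms at the transition state.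

Now the forecast, retold briefly. The forecaster pictured H9 leaving as a hydride toward C7 while H1 moved as a proton to O5. It reasoned that a hydride shift between two carbons of a neutral molecule should be costly, with nothing charged to push it. It thought that the migrating hydrogen would have to sit between two carbons that were poorly aligned. It also argued that the gas phase would offer nothing to stabilise the partial charge building up on O5 and C9. From these points the forecaster inferred its value for the barrier. On the geometry, the forecaster judged the proton transfer between the oxygens to be the cheap part, so it expected that transfer to run ahead of the hydride. The new bond to O5 should therefore already be fairly short at the saddle point, while the new bond to C7 should still be stretched. On the position, the forecaster reasoned that a strong release of energy would pull the saddle point toward the reactant side. It thought that heavy-atom reorganisation and a hydride roughly midway between the carbons would work against that pull, so it guessed central.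

On to the computed geometry, starting with the hydride side. The optimised saddle point has C7-H9 measuring 1.47 Å at the transition state, against C7-H9 measuring 1.11 Å at the product end of the path. The blind forecast of 1.45 Å for C7-H9 at the transition state was 0.02 Å too short, which counts as a hit. The bond that H9 gives up starts with C9-H9 measuring 1.11 Å at the reactant end of the path and shows C9-H9 measuring 1.58 Å at the transition state.

Next the proton side. H1 begins with O1-H1 measuring 0.97 Å at the reactant end of the path, and at the saddle point the structure has O1-H1 measuring 1.06 Å at the transition state and O5-H1 measuring 1.48 Å. Regarding that oxygen-hydrogen distance, the forecast of 1.25 Å for O5-H1 was 0.23 Å too short.

How far has each bond come? A convention for my own later reading: by bond order is meant the Wiberg bond order in the IAO basis, by charge the IAO charge, at B3LYP-D3(BJ)/def2-SVP. On the hydride side, C9-H9 has covered 60% of the way to its product bond order at the transition state, and C7-H9 has covered 48% of the way to its product bond order. On the proton side, O1-H1 has covered 26% of the way to its product bond order, and O5-H1 has covered 25% of the way to its product bond order. As for the sequence, along the path C7-H9 changes before O5-H1, and along the path C9-H9 changes before O1-H1. The forecaster's guess that the proton transfer would run ahead of the hydride therefore does not hold. Over all four, the four forming and breaking bonds have made 40% of their change in bond order on average at the transition state. Where the saddle point lies on the path: the blind forecast that the transition state would be central does not hold: the saddle point is early.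

Last the energies, which need their own convention: unless something else is named, an energy here is an electronic energy at ωB97M-V/def2-TZVP on geometries from B3LYP-D3(BJ)/def2-SVP in the gas phase, and a barrier is counted from the minimum at the reactant end of the path. The two ends of the path are separated by a -18.8 kcal/mol reaction energy in electronic energy between the minima at the two ends of the path at ωB97M-V/def2-TZVP//B3LYP-D3(BJ)/def2-SVP in the gas phase. The climb comes out as a 52.0 kcal/mol barrier in electronic energy above the minimum at the reactant end of the path at ωB97M-V/def2-TZVP//B3LYP-D3(BJ)/def2-SVP in the gas phase. The blind forecast of 30.0 kcal/mol for the barrier in electronic energy above the minimum at the reactant end of the path at ωB97M-V/def2-TZVP//B3LYP-D3(BJ)/def2-SVP in the gas phase was 22.0 kcal/mol too low.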